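Notes to self, starting from the reactant end. Two separate molecules stand here, and no bond joins them yet. One is `COC(=O)CC#[N+][S-]`, the other is `C#Cc1cccs1`. The whole step as drawn, with labels on the reacting atoms, is `COC(=O)C[C:7]#[N+:5][S-:2].c1csc([C:1]#[CH:3])c1>>COC(=O)C[c:7]1[n:5][s:2][cH:3][c:1]1-c1cccs1`. The step drawn here, read from left to right, is a 1,3-dipolar cycloaddition of a nitrile sulfide to an alkyne.

Reading the structures carefully. The nitrile sulfide carries the ester group on a methylene carbon, and that methylene carbon is attached to C7. C7 is triple-bonded to N5, and N5 bears the formal plus charge. S2 is attached to N5 and bears the formal minus charge. The reacting chain is therefore C7, N5, S2, three atoms in a row. The alkyne carries a thiophene ring at C1, and C3 is its terminal carbon, with one hydrogen on it. The sulfur of the thiophene ring has no label and no drawn change.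

On the product side, C7, N5, S2, C3 and C1 make up a new five-membered ring. Going round it, the atoms read C7, N5, S2, C3, C1 and back to C7. C1 bears the thiophene ring and sits next to C7. C3 keeps its hydrogen and sits next to S2. The methylene carbon with its ester group stays on C7. Two bonds form: C7-C1 and S2-C3. C7-N5 and C1-C3, both drawn triple on the left, stand as ring bonds on the right.

Conventions for everything below. What follows is electronic energy at B3LYP-D3(BJ)/def2-SVP in the gas phase wherever nothing else is named, with each barrier counted from the complex of the two partners. Bond orders are Wiberg bond orders in the IAO basis and charges are IAO charges.

The atoms to watch are the two pairs that must join, C7 with C1 and S2 with C3. At 1% of the stretch of the path in which the bonds change the electronic energy at B3LYP-D3(BJ)/def2-SVP in the gas phase is 8.3 kcal/mol above the complex of the two partners, with C7-C1 at 2.72 Å (bond order 0.04), S2-C3 at 2.80 Å (0.10).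

Where does the transition state lie? The transition state lies at 27% of the stretch of the path in which the bonds change. Judged by how far the bond changes have come, the transition state is early. How high does it stand? The saddle point carries a 13.9 kcal/mol barrier in electronic energy above the complex of the two partners at B3LYP-D3(BJ)/def2-SVP in the gas phase. Beside it stands a 15.9 kcal/mol barrier in electronic energy above the complex of the two partners at ωB97M-V/def2-TZVP//B3LYP-D3(BJ)/def2-SVP in the gas phase. The path has a single stage.

Then back to the same two pairs, C7 with C1 and S2 with C3. At 100% of the stretch of the path in which the bonds change the electronic energy at B3LYP-D3(BJ)/def2-SVP in the gas phase is 59.1 kcal/mol below the complex of the two partners, with C7-C1 at 1.47 Å (bond order 1.15), S2-C3 at 1.87 Å (1.14). One caveat: the point at 100% of that stretch is not the path's end: its energy stands 13.5 kcal/mol above the minimum at the product end of the path. The step as a whole carries a -72.6 kcal/mol reaction energy in electronic energy between the minima at the two ends of the path at B3LYP-D3(BJ)/def2-SVP in the gas phase. With the geometries unchanged, a better level, ωB97M-V/def2-TZVP, gives this step a reaction energy of -81.4 kcal/mol.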